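`[H]/[N:2]=[CH:3]\C.C=[CH:5][CH:4](C)[NH2:7]`

The ring of six reacting atoms at the saddle point of this step, C3, C5, C4, N7, H7 and N2, is drawn from the two molecules in `[H]/[N:2]=[CH:3]\C.C=[CH:5][CH:4](C)[NH2:7]>>[H]/[N:7]=[CH:4]/C.C=[CH:5][CH:3](C)[NH2:2]`. This step is classed by the bonds that change in it: a carbon-carbon bond forms, a hydrogen-nitrogen bond forms, a carbon-carbon bond breaks, a hydrogen-nitrogen bond breaks, a carbon-nitrogen single bond becomes a double bond and a carbon-nitrogen double bond becomes a single bond; the other members are steps that start from two molecules, taken from a public data set and computed anew, that share this pattern. The sorting looks at the changing bonds and at which of them share an atom, at nothing beyond in the molecules; the members hold up to 10 non-hydrogen atoms.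

One molecule is an imine: C3 carries a methyl group and one hydrogen and is double-bonded to N2, whose one hydrogen is drawn on the same side of the double bond as the methyl group. The other is a primary amine: C4 carries a methyl group, one hydrogen, the amine nitrogen N7 and a vinyl group, attached through its inner carbon C5 and ending in a methylene. N7 has two hydrogens, and H7 is one of them. In this step C5-C4 breaks and C3-C5 forms, which moves the vinyl group from C4 to C3. N7-H7 breaks and N2-H7 forms. C3-N2 drops to a single bond, and C4-N7 rises to a double bond. C3 now bears the vinyl group and an amine nitrogen with two hydrogens, and C4 is the new imine carbon. The one hydrogen left on N7 is drawn opposite the methyl group on C4.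

In this class two molecules meet at the saddle point; level, geometries and harmonic frequencies: B3LYP-D3(BJ)/def2-SVP; ideal gases, 298.15 K, 1 atm each; barriers count from the separated molecules. To the electronic barrier are added the changes in zero-point energy and thermal enthalpy and the entropy term, which is minus the temperature times the change in entropy. +10.0 kcal/mol: that is the correction of this step, whose barrier is 54.0 kcal/mol in electronic energy and 64.0 kcal/mol in free energy. By itself the entropy term is +12.9 kcal/mol: two molecules that moved freely are one unit at the saddle point, and that motion is now vibration. 91 steps of the class are counted: their median correction is +10.5 kcal/mol, and four of five run from +8.4 kcal/mol to +11.7 kcal/mol; this step's correction lies inside that range. To estimate a further step of this class, add 10.5 kcal/mol to its electronic barrier and expect to be within 2.1 kcal/mol, as for at least four in five counted steps. For this step the sum is 64.5 kcal/mol, the computed barrier 64.0 kcal/mol: a gap of 0.5 kcal/mol, inside the margin. With the geometries unchanged, a better level, ωB97M-V/def2-TZVP, gives this step an electronic barrier of 67.8 kcal/mol.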